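Question: which bonds change in the step `CC[S:8]([CH2:6][CH3:4])=[N:3]C(=O)c1ccccc1F>>[CH2:4]=[CH2:6].CC[S:8][NH:3]C(=O)c1ccccc1F`, and what barrier does the calculation give for it?

H4-N3 has to form, while H4-C4 and C6-S8 have to break. The step drawn here, read from left to right, is a syn elimination of a sulfilimine over five centres, the nitrogen taking the beta hydrogen, giving an alkene and a sulfenamide. The reactant `CC[S:8]([CH2:6][CH3:4])=[N:3]C(=O)c1ccccc1F` has a sulfur atom, S8, that carries two ethyl groups and a double bond to the nitrogen N3. One of these ethyl groups is the reacting one: its methylene carbon C6 is bonded to S8, and its methyl carbon C4 carries H4 and two further hydrogens. N3 has no hydrogen in the reactant; besides S8 it carries an acyl group, whose carbonyl carbon is bonded to a benzene ring, and that ring has a fluorine in the ortho position. The five reacting atoms lie in one chain as drawn, N3 to S8, S8 to C6, C6 to C4 and C4 to H4, and the new bond H4-N3 joins the two ends of that chain. Two molecules come out of the step. C4-C6 rises to a double bond, which gives ethene `[CH2:4]=[CH2:6]`, with C4 and C6 each bearing two hydrogens. The other product is the sulfenamide `CC[S:8][NH:3]C(=O)c1ccccc1F`: S8 now bears one ethyl group and a single bond to N3, and N3 bears S8, the acyl group and the former H4.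

On geometries from B3LYP-D3(BJ)/def2-SVP throughout: electronic energies in the gas phase, with barriers from the reactant at its lowest located minimum. From B3LYP-D3(BJ)/def2-SVP to ωB97M-V/def2-TZVP this step's barrier goes from 25.3 kcal/mol to 35.5 kcal/mol: by +10.2 kcal/mol. In its class 95 steps are computed alike, median move +11.3 kcal/mol; between +9.9 kcal/mol and +12.2 kcal/mol fall eight of ten moves: this step lies inside that span. What carries over to a next step computed alike is the barrier at B3LYP-D3(BJ)/def2-SVP plus the class's median, with an allowance of 1.4 kcal/mol, as an estimate of the barrier at ωB97M-V/def2-TZVP: in eight of ten cases or more a counted step stayed within the allowance. This step's own two misses: 10.2 kcal/mol with nothing added, 1.1 kcal/mol with the median added (36.6 kcal/mol against 35.5 kcal/mol); the second is within the allowance. The 95 steps counted include this step.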